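The groups on and next to the reacting atoms can be read off the reaction as drawn, `[H]/[C-:4]=[N+:8](C)/[C:5](O)=N\C>>C/N=[C:5](O)\[CH:4]=[N:8]\C`. What changes in this step is this: a carbon-carbon bond forms and a carbon-nitrogen bond breaks; the class of this step holds steps that start from one molecule, taken from a public data set and computed anew, that share one pattern of such changes with it. Of a structure only the changing bonds, and which of them have an atom in common, decide on membership; 10 non-hydrogen atoms is the largest member's size.

What does the reactant carry at C4 and N8? C4 bears one hydrogen and a formal negative charge, and a double bond joins it to N8. N8 bears a formal positive charge and has three neighbours: C4, a methyl group and C5. The molecule is an open chain with no ring, and its two formal charges stand on adjacent atoms.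

What sits at C5, the third reacting atom? C5 is bonded to N8 and carries a hydroxyl group. A double bond links it to a second nitrogen, which carries a methyl group of its own. C5 bears no hydrogen.

Which bonds change? C5-N8 breaks and C5-C4 forms. C4 and N8 are directly bonded, and the shift of C5 runs between these adjacent atoms.

What is new in the product? C4 now bears hydrogen, N8 and C5. N8 now bears only C4 and its methyl group, and the two formal charges are gone.

Counted from the minimum at the reactant end of the path: electronic energies, gas phase, geometries from B3LYP-D3(BJ)/def2-SVP throughout.

From B3LYP-D3(BJ)/def2-SVP to ωB97M-V/def2-TZVP this step's barrier goes from 35.2 kcal/mol to 37.1 kcal/mol: by +1.9 kcal/mol. The 155 steps of its class computed alike show +0.3 kcal/mol in the median for that change, eight of ten between -5.1 kcal/mol and +6.3 kcal/mol: this step lies inside that span. In the median the class hardly moves, by +0.3 kcal/mol: what matters is the allowance; for a next step of this class computed alike, add the class's median to its barrier at B3LYP-D3(BJ)/def2-SVP and allow 6.0 kcal/mol either way for the barrier at ωB97M-V/def2-TZVP: the sum lay that near in eight of ten or more of the steps counted. Taken as it is, this step's barrier at B3LYP-D3(BJ)/def2-SVP misses the one at ωB97M-V/def2-TZVP by 1.9 kcal/mol; with the median added it reads 35.5 kcal/mol and misses by 1.6 kcal/mol: within the allowance. This step is itself among the 155 steps counted.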